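Start with the drawing: `CC(C)C[C:3](/[CH:9]=[N:2]/C)=[C:8](\C)[CH3:1]>>CC(C)C/[C:3](=[CH:9]/[NH:2]C)[C:8](C)=[CH2:1]`. On the left, C8 carries two methyl groups, and one of them is C1, with H1 among its three hydrogens. C8 is double-bonded to C3, and C3 bears an isobutyl chain and the imine carbon C9. C9 holds one hydrogen and is double-bonded to N2, and N2 carries a methyl group of its own. Read from C1 to N2, the chain runs C1, C8, C3, C9, N2, with H1 on one end and the nitrogen on the other. On the right, the former H1 is bonded to N2, C1 has become a methylene end on C8, and the isobutyl chain, the methyl group on N2 and the remaining methyl group on C8 are all still in place.

The step drawn here, read from left to right, is a [1,5] sigmatropic shift of hydrogen from a methyl group, cis to the imine carbon and facing the lone pair of nitrogen, to the nitrogen of a 1-azadiene, giving a dienamine.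

Comparing the two sides, H1-N2 forms and H1-C1 breaks. C1-C8 rises to a double bond and C3-C9 rises to a double bond, while C8-C3 drops to a single bond and C9-N2 drops to a single bond. The two double bonds of the chain each move one place along it.

What the drawing leaves open is how high the pass stands and where along the way it lies. For what comes, unless something else is named, an energy here is an electronic energy at B3LYP-D3(BJ)/def2-SVP in the gas phase, and a barrier is counted from the minimum at the reactant end of the path. As for the bonds, the bond orders are of Wiberg's kind, in the IAO basis.

Look at H1 and its two partners, C1 and N2: at 24% of the stretch of the path in which the bonds change the electronic energy at B3LYP-D3(BJ)/def2-SVP in the gas phase is 14.7 kcal/mol above the minimum at the reactant end of the path, with H1-N2 at 1.67 Å (bond order 0.12), H1-C1 at 1.12 Å (0.80).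

Where does the transition state lie? The transition state comes at 47% of the stretch of the path in which the bonds change.

What do H1-N2 and H1-C1 measure at that spot? At 47% of the stretch of the path in which the bonds change the electronic energy at B3LYP-D3(BJ)/def2-SVP in the gas phase is 24.7 kcal/mol above the minimum at the reactant end of the path, with H1-N2 at 1.31 Å (bond order 0.45), H1-C1 at 1.40 Å (0.44).

How high is the pass? The climb comes out as a barrier in electronic energy above the minimum at the reactant end of the path at B3LYP-D3(BJ)/def2-SVP in the gas phase that comes to 24.7 kcal/mol. Beside it stands a barrier in electronic energy above the minimum at the reactant end of the path at ωB97M-V/def2-TZVP//B3LYP-D3(BJ)/def2-SVP in the gas phase that comes to 29.0 kcal/mol.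

How far along the way is the transition state, going by the bonds? Early or late is judged here by the bond orders: on average the two forming and breaking bonds have come 52% of their way at the transition state (early under 40%, late over 60%), which makes it central; the place on the way, in per cent of the stretch, is a second measure. The path runs in one stage.

Past the transition state, look again at H1 with N2 and C1: at 99% of the stretch of the path in which the bonds change the electronic energy at B3LYP-D3(BJ)/def2-SVP in the gas phase is 9.2 kcal/mol above the minimum at the reactant end of the path, with H1-N2 at 1.02 Å (bond order 0.83), H1-C1 at 1.93 Å (0.05).

The point at 99% of that stretch is not the path's end: its energy stands 7.4 kcal/mol above the minimum at the product end of the path. The calculation puts the step at a 1.8 kcal/mol reaction energy in electronic energy between the minima at the two ends of the path at B3LYP-D3(BJ)/def2-SVP in the gas phase.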